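At the reactant end of the path every atom is still bonded as drawn on the left of this scheme: `O=C1CC/[N+:9](=[CH:8]\C2CC2)[N-:7]1.N#CC[N:5]=[CH2:3]>>N#CC[N:5]1[N:7]2C(=O)CC[N:9]2[C@H:8](C2CC2)[CH2:3]1`. As drawn, from left to right, this step is a 1,3-dipolar cycloaddition of an azomethine imine to an imine. This way round is one of two ways in which these two partners could add; calculation alone does not settle which way such partners take in an experiment.

The dipole on the left is built on a five-membered ring that carries a carbonyl group. Its N9 has a formal positive charge and a double bond to C8, and C8 bears a hydrogen and a cyclopropyl group. N7 has a formal negative charge and is bonded to N9 and to the carbonyl carbon. In the partner imine, C3 is a methylene end doubly bonded to N5, and N5 bears the cyanomethyl group.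

Reading across to the right, two bonds form, C8-C3 and N7-N5, while C8-N9 and C3-N5 each drop to a single bond. A new ring closes through N5, N7, N9, C8 and C3, and it shares N7 and N9 with the old ring. In the drawn product, C3 is a methylene group between C8 and N5, the cyanomethyl group stays on N5, the cyclopropyl group stays on C8, and the carbonyl group stays next to N7. Open between these two drawings are the place of the transition state on the path, its height, and the progress of the bond changes there.

Two conventions hold from here on. Unless the sentence names something else, read every energy as electronic energy at B3LYP-D3(BJ)/def2-SVP in the gas phase and every barrier as measured from the complex of the two partners. For the bonds, the bond orders are of Wiberg's kind, in the IAO basis.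

Where along the path does the transition state lie? The transition state lies at 36% of the stretch of the path in which the bonds change. That transition state has the exo shape.

What do the two forming bonds, C8-C3 and N7-N5, look like at that place? 36% of the way along the stretch of the path in which the bonds change, the electronic energy at B3LYP-D3(BJ)/def2-SVP in the gas phase lies 17.8 kcal/mol above the complex of the two partners; C8-C3 measures 1.93 Å (bond order 0.53), N7-N5 measures 2.23 Å (0.28).

How high is that climb? The calculation gives a barrier of 17.8 kcal/mol above the complex of the two partners, in electronic energy at B3LYP-D3(BJ)/def2-SVP in the gas phase, beside a barrier of 21.0 kcal/mol above the complex of the two partners, in electronic energy at ωB97M-V/def2-TZVP//B3LYP-D3(BJ)/def2-SVP in the gas phase.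

How far have the bond changes come at this transition state? Judged by how far the bond changes have come at the transition state, 42% on average (under 40% early, over 60% late), the transition state is central; the per cent of the stretch says where it lies on the way, which is another measure. The path runs in one stage.

The next bonds to look at are C8-C3 and N7-N5. 100% of the way along the stretch of the path in which the bonds change, the electronic energy at B3LYP-D3(BJ)/def2-SVP in the gas phase lies 1.0 kcal/mol above the complex of the two partners; C8-C3 measures 1.55 Å (bond order 0.96), N7-N5 measures 1.49 Å (0.90). At 100% of that stretch the path is not yet at its end: the energy there lies 3.1 kcal/mol above the minimum at the product end of the path. The computed step has a reaction energy of -2.1 kcal/mol between the minima at the two ends of the path, in electronic energy at B3LYP-D3(BJ)/def2-SVP in the gas phase.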